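What happens in this step, `CS(=O)(=O)O[B:2](OS(C)(=O)=O)[CH2:3][C:9](C)=[O:7]>>CS(=O)(=O)O[B:2](OS(C)(=O)=O)[O:7][C:9](C)=[CH2:3]`, and how high is its barrier?

B2-O7 has to form, and B2-C3 has to break. Everything else in the step hangs on that exchange, so let us read the two sides of the arrow slowly.

On the left, C3 is a methylene carbon with two heavy neighbours: B2 on one side and the carbonyl carbon C9 on the other. C9 carries a methyl group and is doubly bonded to O7. O7 has no other partner. B2 has three bonds: one to C3 and one to each of two methanesulfonate groups, which are attached to it through oxygen.

On the right, B2 again has three bonds, with O7 in the place of C3. O7 now has two single bonds, one to B2 and one to C9. C3 has lost its boron and ends as a terminal methylene carbon, doubly bonded to C9. The boron has moved from the carbon end of the chain to the oxygen end, and a ketone has become a boron enolate.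

Now do the bookkeeping at each atom. C3 gives up a bond to boron, so C3-C9 rises to a double bond. O7 takes on a bond to boron, so C9-O7 drops to a single bond. C9 has four bonds on both sides of the arrow. Four bonds change in this one step, and all of them lie along the chain of B2, C3, C9 and O7.

Each number in a solvent rests on single points at the gas-phase geometries, in electronic energy at B3LYP-D3(BJ)/def2-SVP, and is set against the gas phase; the barrier is counted from the minimum at the reactant end of the path; up to 0.5 kcal/mol counts as about the same.

For the passage of B2 from C3 to O7, the calculation finds a barrier of 16.2 kcal/mol in the gas phase.

The chain reads B2, C3, C9, O7 on the left of the arrow and B2, O7, C9, C3 on the right.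

For acetonitrile, the conductor-like model raises the barrier by 0.3 kcal/mol; SMD raises it by 0.7 kcal/mol: the first counts as about the same as in the gas phase.

The methyl group on C9 has no bond that changes as drawn.

For toluene, the conductor-like model raises the barrier by 0.1 kcal/mol; SMD raises it by 0.5 kcal/mol: both count as about the same as in the gas phase.

Both methanesulfonate groups stay on B2 as drawn.

In the conductor-like model the barrier comes out about the same in acetonitrile and in toluene: 0.2 kcal/mol apart.

By charge is meant the IAO charge.

The labelled atoms are, as drawn, the boron B2, the methylene carbon C3, the carbonyl carbon C9 and the carbonyl oxygen O7; at them B2-O7 forms, B2-C3 breaks, C3-C9 rises to a double bond and C9-O7 drops to a single bond.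

Signs aside, the labelled atoms bear about as much charge at the transition state as at the reactant end of the path.

In every 100 steps computed alike whose labelled atoms bear about as much charge, signs aside, at the transition state, acetonitrile in the conductor-like model lowers the barrier in 46, raises it in 18 and leaves it about the same in 36: this step belongs to the 36 with about the same barrier; in SMD acetonitrile raises this step's barrier.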